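`CO[Si](OC)(OC)/[CH:3]=[CH:7]/[O:8][CH2:4][CH:2]=[CH2:6]`

Let us start with what sits on the reacting atoms. C3 carries a silicon with three methoxy groups and is double-bonded to C7, and C7 bears the ether oxygen O8. On the other side of O8 stands an allyl group, C4, C2 and C6, with only hydrogens on its carbons. Here is the step as drawn: `CO[Si](OC)(OC)/[CH:3]=[CH:7]/[O:8][CH2:4][CH:2]=[CH2:6]>>CO[Si](OC)(OC)[C@H:3]([CH2:6][CH:2]=[CH2:4])[CH:7]=[O:8]`.

The step drawn here, read from left to right, is a Claisen-type [3,3]-sigmatropic rearrangement of an allyl vinyl or allyl aryl ether, sulfide or amine.

The new bond is C3-C6, and O8-C4 breaks. C7-O8 rises to a double bond, C4-C2 rises to a double bond, and both C3-C7 and C2-C6 drop to a single bond. At the saddle point the calculation has these atoms in a ring of six, in a chair.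

How high should that climb be? The forecaster reasoned that the bare allyl side would give no help at C4. It reasoned that the silyl group on C3 would meet the approaching allyl fragment in the chair. The forecaster concluded that the barrier should lie slightly above that of the parent ether. For the energy of the whole step, the forecaster argued that a carbon-oxygen double bond would be a strong gain. The forecaster expected the silyl group on a saturated carbon to lose some conjugative stabilization and to shrink the driving force.

Now we need a convention: unless something else is named, an energy here is an electronic energy at ωB97M-V/def2-TZVP on geometries from B3LYP-D3(BJ)/def2-SVP in the gas phase and a barrier is counted from the reactant at its lowest located minimum. On that footing the calculation places the climb at a 35.0 kcal/mol barrier at ωB97M-V/def2-TZVP//B3LYP-D3(BJ)/def2-SVP in the gas phase, in electronic energy, above the reactant at its lowest located minimum. The blind forecast of 30.0 kcal/mol for the barrier in electronic energy above the reactant at its lowest located minimum at ωB97M-V/def2-TZVP//B3LYP-D3(BJ)/def2-SVP in the gas phase came out 5.0 kcal/mol too low.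

Let us walk through the kinds of energy at this saddle point. With zero-point energy we have a 33.5 kcal/mol barrier at ωB97M-V/def2-TZVP//B3LYP-D3(BJ)/def2-SVP in the gas phase, in electronic energy with zero-point energy, above the reactant at its lowest located minimum. Enthalpy brings us to a 33.1 kcal/mol barrier at ωB97M-V/def2-TZVP//B3LYP-D3(BJ)/def2-SVP in the gas phase, in enthalpy, above the reactant at its lowest located minimum. Harmonic free energy then gives a 34.3 kcal/mol barrier at ωB97M-V/def2-TZVP//B3LYP-D3(BJ)/def2-SVP in the gas phase, in free energy (harmonic, 1 atm), above the reactant at its lowest located minimum.

The treatment of low modes after Grimme gives each vibration an entropy between that of a harmonic oscillator and that of a free rotor, nearer the rotor the softer the vibration, while zero-point energy and enthalpy stay harmonic. With that treatment we write a 34.2 kcal/mol barrier at ωB97M-V/def2-TZVP//B3LYP-D3(BJ)/def2-SVP in the gas phase, in free energy (low modes after Grimme, 1 atm), above the reactant at its lowest located minimum. Changing the standard state, we write a 34.3 kcal/mol barrier at ωB97M-V/def2-TZVP//B3LYP-D3(BJ)/def2-SVP in the gas phase, in free energy (harmonic, 1 M), above the reactant at its lowest located minimum. The same change with the Grimme treatment gives a 34.2 kcal/mol barrier at ωB97M-V/def2-TZVP//B3LYP-D3(BJ)/def2-SVP in the gas phase, in free energy (low modes after Grimme, 1 M), above the reactant at its lowest located minimum.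

Next we keep the structures and vary the method: one set of structures, the saddle point and the minima on both sides as optimised at B3LYP-D3(BJ)/def2-SVP, gives a barrier in electronic energy above the reactant at its lowest located minimum in the gas phase of 29.1 kcal/mol at B3LYP-D3(BJ)/def2-SVP, 27.9 kcal/mol at B3LYP-D3(BJ)/6-31G(d), 34.3 kcal/mol at ωB97X-D/6-311+G(d,p) and 35.0 kcal/mol at ωB97M-V/def2-TZVP. Taking the geometry's own level as our reference, in electronic energy in the gas phase, the change from B3LYP-D3(BJ)/def2-SVP to B3LYP-D3(BJ)/6-31G(d)//B3LYP-D3(BJ)/def2-SVP lowers the barrier, counted from the reactant at its lowest located minimum, by 1.2 kcal/mol. Against that same reference, in electronic energy in the gas phase, the change from B3LYP-D3(BJ)/def2-SVP to ωB97X-D/6-311+G(d,p)//B3LYP-D3(BJ)/def2-SVP raises the barrier, counted from the reactant at its lowest located minimum, by 5.2 kcal/mol.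

Solvent comes last on our board. Turning to acetonitrile, at B3LYP-D3(BJ)/def2-SVP, in electronic energy, a conductor-like polarizable continuum model of acetonitrile in place of the gas phase lowers the barrier, counted from the reactant at its lowest located minimum, by 1.2 kcal/mol. At B3LYP-D3(BJ)/def2-SVP, in electronic energy, the SMD (solvation model based on density) continuum model of acetonitrile in place of the gas phase lowers the barrier, counted from the reactant at its lowest located minimum, by 1.2 kcal/mol. For toluene, at B3LYP-D3(BJ)/def2-SVP, in electronic energy, a conductor-like polarizable continuum model of toluene in place of the gas phase moves the barrier, counted from the reactant at its lowest located minimum, by 0.6 kcal/mol: the two values count as about the same. The second toluene model tells us that at B3LYP-D3(BJ)/def2-SVP, in electronic energy, the SMD (solvation model based on density) continuum model of toluene in place of the gas phase moves the barrier, counted from the reactant at its lowest located minimum, by 0.7 kcal/mol: the two values count as about the same.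

Where does the step lead? We get a reaction energy of -14.5 kcal/mol at ωB97M-V/def2-TZVP//B3LYP-D3(BJ)/def2-SVP in the gas phase, in electronic energy, between the reactant and the product, each at its lowest located minimum. The blind forecast of -15.0 kcal/mol for the reaction energy in electronic energy between the reactant and the product, each at its lowest located minimum at ωB97M-V/def2-TZVP//B3LYP-D3(BJ)/def2-SVP in the gas phase came out 0.5 kcal/mol too low, which counts as a hit. The calculation has a reaction energy of -16.3 kcal/mol at ωB97M-V/def2-TZVP//B3LYP-D3(BJ)/def2-SVP in the gas phase, in electronic energy, between the minima at the two ends of the path. We also note a reaction energy of -16.4 kcal/mol at B3LYP-D3(BJ)/def2-SVP in the gas phase, in electronic energy, between the minima at the two ends of the path.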